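The drawing comes first: `C1[C@H](C(C)(C)C)C[C@H]2[C@H](OC(N2C[C:4](=[CH2:8])S(=O)(C)=O)=O)C1.F[C:9](F)F>>O1C(=O)N(C[C:4](S(=O)(C)=O)[CH2:8][C:9](F)(F)F)[C@H]2C[C@@H](C(C)(C)C)CC[C@@H]12`. C4 carries the sulfonyl group with its methyl, plus a methylene arm that runs to the ring nitrogen. C8 is the bare methylene end of the alkene. C9 is the carbon of the trifluoromethyl radical, with its three fluorines. One bond forms, C8-C9, and C8-C4 becomes single. In the product, C4 is the radical carbon.

What happens here is an addition of a carbon radical at the methylene end of an alkene that bears a sulfonyl group.

The forecaster judged the trifluoromethyl radical to be highly reactive and strongly electrophilic. The step should release a lot of energy, so the forecaster expected an early transition state with a long new bond. The forecaster judged attack at C8 to be open, since both the sulfonyl group and the arm sit on C4. The forecaster argued that the sulfonyl group pulls electron density from the alkene, and that this should cost the radical some charge-transfer help. The forecaster thought the stabilised radical on C4 and the energy released would offset this only partly. Weak binding of the radical to the substrate should add to the barrier as well. The forecaster concluded that a real barrier should remain.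

Now for the numbers: barriers count from the partners' complex, in gas-phase electronic energy. The energies and geometries were obtained with the neural network potential OrbMol v2.

The saddle point shows a C8-C9 length of 2.42 Å in the transition structure. The guess of 2.40 Å for C8-C9 was 0.02 Å too short. For the alkene bond, the calculation finds a C8-C4 distance of 1.32 Å at the path's start, C8-C4 measuring 1.34 Å in the transition state and C8-C4 measuring 1.49 Å at the product end of the path. The new bond appears with C8-C9 measuring 1.52 Å at the product end.

How high is the climb? The step needs a barrier of 1.8 kcal/mol. The blind guess of 4.0 kcal/mol for the barrier proved 2.2 kcal/mol too high. The energy balance of the step comes to a -39.9 kcal/mol reaction energy from one end of the path to the other. A single conformer and arrangement of the partners was followed, and a lower one may exist. The potential was fitted to ωB97M-V with def2-TZVPD.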